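The groups on the reacting atoms can be read straight off the reaction as drawn: `N#CC[N:7]=[N+:9]=[N-:5].CN(C)C(=O)[C:4]#[CH:6]>>CN(C)C(=O)[c:4]1[n:7](CC#N)[n:9][n:5][cH:6]1`.

As drawn, from left to right, this step is a 1,3-dipolar cycloaddition of an azide to an alkyne.

What does the azide carry? In `N#CC[N:7]=[N+:9]=[N-:5]` the chain of three nitrogens runs N7, N9, N5. N7 bears a methylene group, and that methylene carries a cyano group, so a cyanomethyl group stands on N7. N9, in the middle of the chain, has a formal positive charge and is bonded only to its two nitrogen neighbours. N5, at the end of the chain, has a formal negative charge and bears no other group.

What does the alkyne carry? In `CN(C)C(=O)[C:4]#[CH:6]` the triple bond C4-C6 has two unlike ends. C4 bears the carbonyl carbon of a dimethylamide group. That carbonyl carbon is double-bonded to oxygen and single-bonded to the amide nitrogen, which holds two methyl groups. C6 bears one hydrogen atom.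

Which new bonds join the two molecules? Two bonds form: N7-C4 and N5-C6. The end of the azide chain that bears the cyanomethyl group meets the alkyne carbon that bears the dimethylamide group. The bare end of the chain, N5, meets the carbon that bears hydrogen.

What becomes of the bonds already there? C4-C6 is drawn as a triple bond in the alkyne and as a ring bond in the product. N7-N9 and N9-N5 are each drawn as a double bond in the azide and as a ring bond in the product. The atoms of each pair stay bonded, and no bond is drawn as breaking.

What does the product look like? The product `CN(C)C(=O)[c:4]1[n:7](CC#N)[n:9][n:5][cH:6]1` holds a five-membered ring of three nitrogens and two carbons. Walking round it gives C4, N7, N9, N5, C6, and back to C4. The cyanomethyl group stays on N7 and the dimethylamide group stays on C4, so these two groups stand on neighbouring ring atoms. C6 keeps its hydrogen, and N9 and N5 bear no group.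

Which atoms stand beside the change? The cyano group, the carbonyl group and the two methyl groups are carried along, and none of them takes part in either new bond.

A bond's progress is the share made of its change in Wiberg bond order from end to end of the path; the energies, electronic, in the gas phase, at B3LYP-D3(BJ)/def2-SVP, count from the complex of the two partners.

18.6 kcal/mol is the barrier, -67.5 kcal/mol the reaction energy.

The saddle point in numbers: N7-C4 2.20 Å (bond order 0.25) and N5-C6 2.12 Å (bond order 0.34).

The 145 steps of its class, computed alike, have a median of 22% for how far the two forming bonds have come at the saddle point, and eight of ten lie between 21% and 24%; here it is 22% on the mean: this step lies at that median.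

Up to a reaction energy of -66.6 kcal/mol, their median, these steps make up the more downhill half, with saddle points at a median of 21%; the other half at 22%: within a point of each other: in this class the two halves do not part; this step is of the more downhill half.

Beside two other classes computed alike, from the most downhill on, each with its median reaction energy and the median of how far the bonds have come at its saddle points: this step's own class, 145 steps: -66.6 kcal/mol, 22%; 174 steps of the kind a 6 pi electrocyclic ring closure: -22.7 kcal/mol, 40%; 409 steps of the kind a retro-hetero-Diels-Alder loss of carbon dioxide from a 3,6-dihydro-2-pyranone to a diene: -0.4 kcal/mol, 53%.

In this step's class the bonds have come within 2 points of the class's median in eight of ten or more of the steps: so much to allow for on a next step of the class.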